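Which bonds have to be made and which broken, atom by atom, in `C=C[C:4]#[N+:9][O-:5].C[C:6](C)=[CH:2]Cl>>C=C[C:4]1=[N:9][O:5][C:6](C)(C)[C@H:2]1Cl`?

The step drawn here, read from left to right, is a 1,3-dipolar cycloaddition of a nitrile oxide to an alkene.

Two bonds form: C4-C2 and O5-C6. Two drawn bonds change their order: C4-N9 drops from a triple to a double bond, and C2-C6 drops from a double to a single bond. No bond breaks outright in the drawing. N9-O5 appears as a single line on both sides of the arrow.

What are the two molecules that meet? One is the nitrile oxide `C=C[C:4]#[N+:9][O-:5]`, a chain of C4, N9 and O5. A triple bond joins C4 to N9, N9 carries a formal positive charge, and O5 carries a formal negative charge. The other is the alkene `C[C:6](C)=[CH:2]Cl`, whose only multiple bond is the double bond between C2 and C6.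

What does each reacting atom bear? C4 carries a vinyl group, so a second carbon-carbon double bond stands next to the reacting atoms, and it is drawn unchanged on both sides of the arrow. N9 and O5 carry nothing beyond each other and the chain they belong to. C6 bears two methyl groups and has no hydrogen. C2 bears one chlorine and one hydrogen.

Which end of the dipole goes to which end of the alkene? As drawn, C4 bonds to C2, the carbon with the chlorine, and O5 bonds to C6, the carbon with the two methyl groups.

What comes out? The product is `C=C[C:4]1=[N:9][O:5][C:6](C)(C)[C@H:2]1Cl`, a neutral five-membered ring that runs C4, N9, O5, C6, C2 and back to C4. The formal charges of the nitrile oxide are gone. The double bond of the ring lies between C4 and N9, and the vinyl group stays on C4, outside the ring. C6 now carries O5, C2 and its two methyl groups. C2 carries chlorine, hydrogen, C4 and C6, and it is drawn as a stereocentre with one definite configuration.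

What lies between the two ends? A single saddle point, at which the reacting atoms C4, N9, O5, C6 and C2 form a ring of five atoms.

At B3LYP-D3(BJ)/def2-SVP in the gas phase: electronic energies, counted from the complex of the two partners; a bond's progress is the share made of its change in Wiberg bond order between the path's two ends.

This step's barrier is 19.0 kcal/mol and its reaction energy -33.7 kcal/mol.

At the saddle point C4-C2 measures 2.19 Å (bond order 0.31) and O5-C6 measures 2.36 Å (bond order 0.20).

26%: so far, on the mean, the two forming bonds have come at the saddle point; over 1,461 steps of the class, computed alike, the median is 26%, and the middle eight tenths run from 21% to 31%: this step lies inside that span.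

Up to a reaction energy of -34.6 kcal/mol, their median, these steps make up the more downhill half, with saddle points at a median of 24%; the other half at 29%: in this class the bonds have come less far at the saddle points of the more downhill steps; this step is of the less downhill half.

Beside two other classes computed alike, from the most downhill on, each with its median reaction energy and the median of how far the bonds have come at its saddle points: this step's class, 1,461 steps: -34.6 kcal/mol, 26%; a 6 pi electrocyclic ring closure, 174 steps: -22.7 kcal/mol, 40%; a loss of dihydrogen from a cyclohexa-1,4-diene to an arene, 45 steps: -3.4 kcal/mol, 47%.

On a next step of this step's class allow for 5 points to either side of the class's median: eight of ten or more of its steps lie within that; less far the more downhill that next step is. For steps of this kind the more reliable ωB97M-V/def2-TZVP puts the reaction energy about 10 kcal/mol lower than B3LYP-D3(BJ)/def2-SVP does, which would make it about -44 kcal/mol for this step. At ωB97M-V/def2-TZVP the median reaction energy for this step's class would be about -45 kcal/mol in place of -34.6 kcal/mol.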